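How high is the barrier when this iron hydride meets the aldehyde beside it? The answer starts from the drawing.

`Cc1cc([CH:7]=[O:4])c(C)c(-c2ccccc2)c1-c1ccccc1.[FeH2:5]<-1<-2(<-[C-]#[O+])<-[P:8](CC[NH:3]1CC[P:1]2(C(C)C)C(C)C)(C(C)C)C(C)C>>Cc1cc([CH2:7][O-:4])c(C)c(-c2ccccc2)c1-c1ccccc1.[FeH+:5]<-1<-2(<-[P:8](C(C)C)(C(C)C)CC[NH:3]2CC[P:1]1(C(C)C)C(C)C)<-[C-]#[O+]`

What happens here is the shift of a hydride from a pincer complex of iron to a carbonyl group, as far as the ion pair. The ligands of Fe5 at the start include carbon monoxide and an amine pincer with two diisopropylphosphino arms. Alongside these ligands, Fe5 carries the hydrides H5a and H5b, and N3 of the pincer carries H3. Energies and geometries come from OrbMol v2 (a neural network potential). Ethylene chains join N3 to P1 and to P8, which closes a five-membered ring through Fe5 on each side. The partner is an aldehyde, with C7 bonded to O4 and to a benzene ring that bears methyl and phenyl groups, and one of those methyl groups sits on the ring carbon next to the one holding C7. At the start the two drawn molecules lie together as a single complex. As drawn, C7-H5a forms, and Fe5-H5a breaks. Though it is not drawn, at the end H5a is still held by Fe5 as well.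

The forecaster was given the structures, the type of step, the method and a remark on the start, but no number. The forecaster reasoned that H5a sat opposite the second hydride H5b, and that these strong donors, pushing against each other, weakened and polarised Fe5-H5a enough to make H5a unusually ready to leave, even with carbon monoxide drawing some density from the metal. It took the phosphino arms as further electron richness, and judged that their isopropyl groups crowded the approach only moderately, since the aldehyde came in from the side of the pincer. It judged that H3 on N3 reached toward O4 and held it by a hydrogen bond as negative charge built, a vital help in the gas phase, where nothing else stabilised the developing alkoxide. It judged the aldehyde a weaker partner than a simple benzaldehyde, as one ortho methyl turned the carbonyl slightly out of the ring plane and hindered approach to C7 a little, while the substituents withdrew little electron density, all of which pushed the barrier up slightly. Charge separation cost energy, it reasoned, but attraction within the tight pair and the hydrogen bond offset much of that, leaving the step roughly thermoneutral or modestly uphill over a fairly low barrier. The iron cation left behind kept H5b opposite an open site, which it found reasonably comfortable. It placed the saddle point early to central, with Fe5-H5a stretched only modestly and C7-H5a still long, as the forming bonds in iron hydride transfers were flat and long-range.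

Now the results. C7-H5a is 1.61 Å in the transition structure, while Fe5-H5a is 1.68 Å at the transition state. The guess for C7-H5a at the saddle point, 1.75 Å, turned out 0.14 Å too long, and the guess for Fe5-H5a at the saddle point, 1.65 Å, ended up 0.03 Å too short. At the saddle point O4···H3 reads 1.80 Å, and N3-H3 is 1.03 Å at the saddle point. O4-C7 comes to 1.25 Å at the saddle point. At the transition state Fe5-N3 stands at 2.07 Å, and Fe5-P1 is 2.20 Å in the transition structure. At the transition state Fe5-P8 comes to 2.22 Å, and Fe5-H5b reads 1.53 Å at the transition state. No bond lengths are given for the start and the end, as too few were checked. At the end H3 is still on N3 and holds O4, and the two ions lie together as a pair.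

OrbMol v2 aims to copy ωB97M-V/def2-TZVPD, and a small network taught at this level on similar steps corrected the electronic energies. All three points were computed with paired spins, as a singlet. Values are gas-phase electronic energy, measured from the starting minimum. The answer to the opening question is a climb of 4.7 kcal/mol to the saddle point. The barrier is counted from a single conformer and arrangement of the partners, and a lower one is not ruled out. For the barrier the forecast came to 10.0 kcal/mol, 5.3 kcal/mol too high. The end lies 1.0 kcal/mol above the start, and the ion pair faces a return barrier of 3.7 kcal/mol. Zero-point energy is not part of the electronic energies, and a hydrogen moves in this step.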